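`COC(=O)[C:6](C)=[N+:8]=[N-:7].CN(C)[C:9]#[N:1]`

Five atoms, C6, N8, N7, N1 and C9, make up the ring in which the bonds change in `COC(=O)[C:6](C)=[N+:8]=[N-:7].CN(C)[C:9]#[N:1]>>COC(=O)[C@@:6]1(C)[N:8]=[N:7][N:1]=[C:9]1N(C)C`. C6 of the diazo compound `COC(=O)[C:6](C)=[N+:8]=[N-:7]` carries the methyl group and the ester group, and C9 of the cyano group in `CN(C)[C:9]#[N:1]` carries the dimethylamino group. The step drawn here, read from left to right, is a 1,3-dipolar cycloaddition of a diazo compound to a cyano group. Comparing the two sides of the drawing, C6-C9 and N7-N1 are the new bonds, and C6-N8 drops to a single bond. The triple bond C9-N1 appears in the product as a double bond of the ring. In the product `COC(=O)[C@@:6]1(C)[N:8]=[N:7][N:1]=[C:9]1N(C)C`, C6 bears the ester and methyl groups and is joined to N8 and C9, and N1 links N7 to C9.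

This one saddle point can be quoted as several barriers. How high is it as bare electronic energy? Where does it stand as each further kind of energy is taken in? How far does it move when the same geometries go to other levels?

What follows is electronic energy at ωB97M-V/def2-TZVP on geometries from B3LYP-D3(BJ)/def2-SVP in the gas phase, with each barrier counted from the separated molecules, wherever nothing else is named. The calculation places this step at a barrier of 25.2 kcal/mol in electronic energy above the separated molecules at ωB97M-V/def2-TZVP//B3LYP-D3(BJ)/def2-SVP in the gas phase. With the zero-point term included, the saddle point has a barrier of 26.5 kcal/mol in electronic energy with zero-point energy above the separated molecules at ωB97M-V/def2-TZVP//B3LYP-D3(BJ)/def2-SVP in the gas phase. At the geometry's own level, going from electronic energy to electronic energy with zero-point energy at B3LYP-D3(BJ)/def2-SVP in the gas phase raises the barrier, counted from the separated molecules, by 1.3 kcal/mol. The next kind of energy brings a barrier of 25.7 kcal/mol in enthalpy above the separated molecules at ωB97M-V/def2-TZVP//B3LYP-D3(BJ)/def2-SVP in the gas phase. Passing on to free energy, the calculation reaches a barrier of 40.1 kcal/mol in free energy (harmonic, 1 atm) above the separated molecules at ωB97M-V/def2-TZVP//B3LYP-D3(BJ)/def2-SVP in the gas phase. At the geometry's own level, going from electronic energy to free energy (harmonic, 1 atm) at B3LYP-D3(BJ)/def2-SVP in the gas phase raises the barrier, counted from the separated molecules, by 14.9 kcal/mol. A different treatment of the low modes gives a barrier of 40.6 kcal/mol in free energy (low modes after Grimme, 1 atm) above the separated molecules at ωB97M-V/def2-TZVP//B3LYP-D3(BJ)/def2-SVP in the gas phase. The standard state of a free energy for dissolved species is the fixed concentration to which each species is referred. Counted on that basis, the harmonic treatment gives a barrier of 38.2 kcal/mol in free energy (harmonic, 1 M) above the separated molecules at ωB97M-V/def2-TZVP//B3LYP-D3(BJ)/def2-SVP in the gas phase. On the same basis, the low-mode treatment gives a barrier of 38.7 kcal/mol in free energy (low modes after Grimme, 1 M) above the separated molecules at ωB97M-V/def2-TZVP//B3LYP-D3(BJ)/def2-SVP in the gas phase.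

The geometries now stay as they are and the level alone is exchanged. Side by side, the barrier in electronic energy above the separated molecules in the gas phase, always with the saddle point and the minima on both sides as optimised at B3LYP-D3(BJ)/def2-SVP, comes to 21.7 kcal/mol at B3LYP-D3(BJ)/def2-SVP, 23.8 kcal/mol at M06-2X/6-31G(d), 28.2 kcal/mol at M06-2X/def2-TZVP, 24.0 kcal/mol at PBE0-D3(BJ)/def2-TZVP and 25.2 kcal/mol at ωB97M-V/def2-TZVP. Each level can then be set against the one that supplied the geometries. For a second functional, in electronic energy in the gas phase, the change from B3LYP-D3(BJ)/def2-SVP to M06-2X/6-31G(d)//B3LYP-D3(BJ)/def2-SVP raises the barrier, counted from the separated molecules, by 2.1 kcal/mol. With that functional and a different basis set, in electronic energy in the gas phase, the change from B3LYP-D3(BJ)/def2-SVP to M06-2X/def2-TZVP//B3LYP-D3(BJ)/def2-SVP raises the barrier, counted from the separated molecules, by 6.5 kcal/mol. The remaining comparison concerns a third functional: in electronic energy in the gas phase, the change from B3LYP-D3(BJ)/def2-SVP to PBE0-D3(BJ)/def2-TZVP//B3LYP-D3(BJ)/def2-SVP raises the barrier, counted from the separated molecules, by 2.3 kcal/mol.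

The path ends at the ring drawn above. The step shows a -12.9 kcal/mol reaction energy in electronic energy between the minima at the two ends of the path at ωB97M-V/def2-TZVP//B3LYP-D3(BJ)/def2-SVP in the gas phase. The geometry's own level gives a -7.6 kcal/mol reaction energy in electronic energy between the minima at the two ends of the path at B3LYP-D3(BJ)/def2-SVP in the gas phase.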